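At the reactant end of the path, before any bond has started to change, two molecules are present, each with all its bonds as drawn. What are they, and what do they become? The reaction as drawn is `O=[C:6]=[CH:5]Cl.CCC[CH:3]=[O:1]>>CCC[C@@H:3]1[C@H:5](Cl)[C:6](=O)[O:1]1`.

The step drawn here, read from left to right, is a [2+2] cycloaddition of a ketene with a carbonyl compound to a beta-lactone.

What is the ketene partner? It is chloroketene, `O=[C:6]=[CH:5]Cl`. Its two cumulated double bonds run from the unlabelled oxygen through C6 to C5. C6 carries those two double bonds and nothing else: it has no hydrogen and no further group. C5 bears one chlorine and one hydrogen. The chlorine therefore sits directly on a reacting atom, and C6 stands next to the carbon that bears it.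

What is the carbonyl partner? It is butanal, `CCC[CH:3]=[O:1]`, an aldehyde. C3 is its carbonyl carbon, joined to O1 by a double bond. C3 also bears one hydrogen and a straight propyl chain. The three carbons of that chain carry no labels and take no part in the bond changes of this step. O1 has no other substituent.

Which bonds change between these atoms? Two bonds form. C5-C3 forms between the chlorine-bearing carbon of the ketene and the carbonyl carbon of the aldehyde. C6-O1 forms between the central carbon of the ketene and the aldehyde oxygen. C5-C6 drops to a single bond. C3-O1 drops to a single bond. Neither of these two is lost, so each pair of atoms stays linked. The unlabelled oxygen keeps its double bond to C6.

What does the product look like? It is the beta-lactone `CCC[C@@H:3]1[C@H:5](Cl)[C:6](=O)[O:1]1`, and its ring has four atoms: three carbons and one oxygen. Going round that ring, C3 is bonded to O1 and to C5, C5 is bonded to C6, and C6 is bonded to O1. C6 is now the carbonyl carbon of the lactone, and O1 is the ring oxygen. The propyl chain and a hydrogen remain on C3. The chlorine and a hydrogen remain on C5. These two neighbouring ring carbons are both stereocentres in the drawn product.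

How far a bond has come means the share that it has made of its change in Wiberg bond order between the path's two ends; energies are electronic, at B3LYP-D3(BJ)/def2-SVP, in the gas phase, counted from the complex of the two partners. This step's barrier is 19.0 kcal/mol and its reaction energy -32.1 kcal/mol. At the saddle point C5-C3 measures 2.35 Å (bond order 0.25) and C6-O1 measures 1.78 Å (bond order 0.43).

On the mean the two forming bonds have come 33% of their way at the saddle point; the 342 steps of its class computed alike show a median of 34%, eight of ten between 29% and 41%: this step lies inside that span. These steps split at their median reaction energy, -30.7 kcal/mol: the more downhill half has its saddle points at a median of 32%, the other half at 36%: 4 points apart, the more downhill half the less far along, but step by step the tie is weak (a correlation of +0.33 between reaction energy and progress; under +0.50): in this class the two halves do not part clearly; this step is of the more downhill half. Its class beside two others computed alike, in the order of their median reaction energies; each gives that median and the median of how far the bonds have come at the saddle points: 1,461 steps of the kind a 1,3-dipolar cycloaddition of a nitrile oxide to an alkene: -34.6 kcal/mol, 26%; this step's own class, 342 steps: -30.7 kcal/mol, 34%; 143 steps of the kind a [2+2] cycloreversion of a beta-lactone to a ketene and a carbonyl compound: +25.4 kcal/mol, 62%. Within 7 points of the median of this step's class: there lie eight of ten or more of its steps, and so much a next step of the class has to allow for. At the more reliable ωB97M-V/def2-TZVP the median reaction energy for the 1,3-dipolar cycloaddition of a nitrile oxide to an alkene would be about -45 kcal/mol in place of -34.6 kcal/mol.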